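`Clc1ccc([C:2]#[N+:7][S-:1])cc1.CC(C)(C)[C:3]#[CH:4]>>CC(C)(C)[c:3]1[c:2](-c2ccc(Cl)cc2)[n:7][s:1][cH:4]1`

`C[C:2]#[N+:7][S-:1].CC(C)(C)[C:3]#[CH:4]>>CC(C)(C)[c:3]1[c:2](C)[n:7][s:1][cH:4]1`

The pair shown is made of two reactions of a single class: from left to right as drawn, a 1,3-dipolar cycloaddition of a nitrile sulfide to an alkyne each time.

The alkyne is the same in both the 4-chlorophenyl member and the methyl member: a terminal triple bond between C3 and C4, with a tert-butyl group on C3 and a hydrogen on C4. The other molecule on the left-hand side is in each case an open chain of C2, N7 and S1, with a triple bond between C2 and N7, a single bond between N7 and S1, a formal positive charge on N7 and a formal negative charge on S1. On the right-hand side stands one molecule with no formal charges, built around a five-membered ring of three carbons, one nitrogen and one sulfur. Around that ring the atoms run S1, N7, C2, C3, C4 and back to S1. Two bonds are new: C2-C3 forms, joining the carbon end of the chain to the alkyne carbon with the tert-butyl group, and S1-C4 forms, joining the sulfur end to the alkyne carbon with the hydrogen. The triple bonds C2-N7 and C3-C4 are gone as triple bonds; each of these atom pairs is bonded within the ring. The two members differ in the group on C2 alone: a 4-chlorophenyl group in the 4-chlorophenyl member, a methyl group in the methyl member. On both sides that group sits directly on C2, an atom whose bonds change: at the end of the chain on the left-hand side, on a ring carbon on the right-hand side. In the 4-chlorophenyl group the chlorine stands para to the bond to C2, five bonds from that atom.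

A reaction energy is, for both members, the difference between the separate, relaxed molecules of the two sides, left-hand side subtracted from right-hand side; the structures of reactants and products were optimised once, in the gas phase, and both media use them; reaction energies are ranked with their signs, the more negative being the lower, and not ranked at 1.0 kcal/mol or less apart; the level B3LYP-D3(BJ)/def2-SVP and electronic energy are common to the four reaction energies. Taken in the gas phase, the reaction energy is -73.8 kcal/mol in the 4-chlorophenyl member's case and -76.7 kcal/mol in the methyl member's; the methyl member's reaction energy is the lower of the two, by 2.9 kcal/mol. The 4-chlorophenyl member has a reaction energy of -71.0 kcal/mol in a conductor-like polarizable continuum model of acetonitrile, the methyl member one of -71.3 kcal/mol, 0.3 kcal/mol from each other: no lower member is named. Subtracting the 4-chlorophenyl member's reaction energy from the methyl member's gives the energy of a formal exchange: the methyl member's reaction forwards, the 4-chlorophenyl member's backwards. The shifts from the gas phase to the conductor-like model of acetonitrile are +2.8 kcal/mol (the 4-chlorophenyl member) and +5.4 kcal/mol (the methyl member); with its sign, the difference is -2.9 kcal/mol before and -0.3 kcal/mol after the change, 2.6 kcal/mol apart. For this class the count runs over 363 pairs, which draw on 281 reactions: by size, reaction energies shift by 3.5 kcal/mol in the median and differences change by 0.4 kcal/mol; eight in ten differences change by no more than 1.0 kcal/mol; of 186 pairs with a lower member in the gas phase, that member is still the lower in the conductor-like model of acetonitrile in 168, the other one in 6, and the call is too close in 12; this pair was itself counted. In the case of one more pair from this class, the difference in the conductor-like model of acetonitrile can be put equal to the one in the gas phase, a rule that is off by 1.0 kcal/mol or less eight times out of ten; in 168 of the 186 ranked pairs the lower member stays the same; one reaction energy alone shifts by 3.5 kcal/mol in the median, at least double the 0.4 kcal/mol of a difference; what is measured is the change of medium, not the error of the continuum model. The rule, applied to this pair, misses by 2.6 kcal/mol, outside the 1.0 kcal/mol allowed; in the gas phase the lower reaction energy belongs to the methyl member; in the conductor-like model of acetonitrile the call is too close.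

How often such an estimate holds was counted on some computed cases of the class; for further cases it may hold less often.

With the geometries unchanged, a better level, ωB97M-V/def2-TZVP, gives gas-phase reaction energies of -81.7 kcal/mol for the 4-chlorophenyl member and -81.8 kcal/mol for the methyl member. By those values the two reaction energies are too close to rank. In acetonitrile, by the same solvent shifts as above, they become -78.9 kcal/mol for the 4-chlorophenyl member and -76.4 kcal/mol for the methyl member, so there the 4-chlorophenyl member has the lower reaction energy.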